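`c1cc(-c2cn[c:3]([N:1]=[N+:7]=[N-:4])[n:9]c2)co1`

A: Start with what is drawn. A pyrimidine ring carries an azide group on C3, joined through N1, with N7 in the middle of the chain and N4 at its end. The formal charges sit on the chain: plus on N7, minus on N4. C3 stands between two ring nitrogens, and one of them is labelled N9. Across the ring from C3 sits a furan ring.

B: What becomes of all that?

A: The step as drawn runs `c1cc(-c2cn[c:3]([N:1]=[N+:7]=[N-:4])[n:9]c2)co1>>c1cc(-c2cn[c:3]3[n:1][n:7][n:4][n:9]3c2)co1`.

B: So no atom leaves, and the two structures are isomers. What is new in the drawing?

A: The drawn product has a five-membered ring fused to the six-membered ring, and it shows no formal charges. N9-N4 forms, and this bond closes the new ring. C3 and N9 belong to both rings, and N1, N7 and N4 all stand in the new one. The furan ring stays as it is drawn on the left.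

A: As drawn, from left to right, this step is an azide-tetrazole ring closure.

B: Is N9-N4 the only bond that changes?

A: The charges are IAO charges and the bond orders are of Wiberg's kind, in the IAO basis. By those bond orders, C3-N1 and N7-N4 change in the same step.

B: Then let me put what is open. How high is the barrier? Where does the transition state lie, nearer the reactant end or nearer the product end? How far has N9-N4 come by then? And in how many stages do the bonds change?

A: For the energies, the level is B3LYP-D3(BJ)/def2-SVP in the gas phase and the energies are given in electronic energy, unless something else is named; a barrier is counted from the minimum at the reactant end of the path. Take the new bond as the thing to watch, its length and its order, up to the top of the climb. 49% into the stretch of the path in which the bonds change, the electronic energy at B3LYP-D3(BJ)/def2-SVP in the gas phase stands at 24.8 kcal/mol above the minimum at the reactant end of the path; N9-N4 is 1.94 Å long (bond order 0.48).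

B: Where does that place the transition state?

A: The transition state comes at 49% of the stretch of the path in which the bonds change.

B: And how high is the climb?

A: The calculation gives a 24.8 kcal/mol barrier in electronic energy above the minimum at the reactant end of the path at B3LYP-D3(BJ)/def2-SVP in the gas phase. Beside it stands a 24.2 kcal/mol barrier in electronic energy above the minimum at the reactant end of the path at ωB97M-V/def2-TZVP//B3LYP-D3(BJ)/def2-SVP in the gas phase.

B: Now judge the position by the bonds and not by the stretch of the path. Which end of the path is the transition state nearer?

A: Judged by how far the bond changes have come, the transition state is early. For the new bond, N9-N4 reaches half of its change at 59% of the stretch of the path in which the bonds change.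

B: And the stages?

A: Along the path the bonds change in one stage.

B: Take me onward from the top. What is there to look at next?

A: The same two quantities on N9-N4, at a point on the far side of the transition state. 75% into the stretch of the path in which the bonds change, the electronic energy at B3LYP-D3(BJ)/def2-SVP in the gas phase stands at 20.3 kcal/mol above the minimum at the reactant end of the path; N9-N4 is 1.66 Å long (bond order 0.83). At 75% of that stretch the path is not yet at its end: the energy there lies 14.3 kcal/mol above the minimum at the product end of the path. Next comes a reaction energy of 6.0 kcal/mol in electronic energy between the minima at the two ends of the path at B3LYP-D3(BJ)/def2-SVP in the gas phase.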